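Bonds to make and break, read off `C[C@]1(C(F)(F)F)C[C@@H:5]2[CH:2]=[N:3][C@@:9]1(C)[N:1]=[N:6]2>>C[C@]1(C(F)(F)F)C[CH:5]=[CH:2][N:3]=[C:9]1C.[N:6]#[N:1]`: C9-N1 and N6-C5 break, and the new multiple bonds arise between atoms already joined.

The step drawn here, read from left to right, is a retro-Diels-Alder loss of dinitrogen from the bicyclic adduct of an azine and an alkene.

Reactant, for my own later use. `C[C@@:9]12[N:3]=[CH:2][C@@H:5](C[C@]1(C)C(F)(F)F)[N:6]=[N:1]2` is a bicycle with two bridgehead carbons and three bridges of two atoms each. The bridgeheads are C5 and C9. One bridge runs through C2 and N3, with a double bond between them. A second runs through N1 and N6, also joined by a double bond. The third is all carbon: a methylene next to C5, then a quaternary carbon next to C9.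

What sits on or next to the reacting atoms, as drawn. C9 carries a methyl group and no hydrogen; its other three bonds go to N1, N3 and the quaternary carbon. C5 carries one hydrogen; its other three bonds go to N6, C2 and the methylene. C2 carries one hydrogen. N1 and N6 carry no substituents: each is bonded to the other nitrogen and to its bridgehead. The quaternary carbon next to C9 bears a methyl group and a trifluoromethyl group.

Worth keeping straight: the two bonds that break sit on the two bridgeheads, one each, and both run to the nitrogen bridge. The step therefore opens two carbon-nitrogen bonds at two different carbons, one with a methyl group and one with a hydrogen.

Now the bookkeeping. C9-N1 breaks and N6-C5 breaks, which frees the nitrogen bridge. N1-N6 rises to a triple bond, and N1 and N6 leave as `N#N`. C9-N3 rises to a double bond. C2-N3 drops to a single bond. C5-C2 rises to a double bond.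

What remains is `C[C:9]1=[N:3][CH:2]=[CH:5]C[C@]1(C)C(F)(F)F`, a six-membered ring holding one nitrogen. Walking round it: N3 is double bonded to C9 and single bonded to C2, C2 is double bonded to C5, C5 joins the methylene, the methylene joins the quaternary carbon, and that carbon closes back to C9. C2 and C5 each keep their one hydrogen, C9 keeps its methyl group, and the methyl and trifluoromethyl groups stay on the quaternary carbon.

Counted from the minimum at the reactant end of the path, the energies are electronic, at B3LYP-D3(BJ)/def2-SVP in the gas phase; how far a bond has come is measured by the share made of its change in Wiberg bond order from end to end of the path. The barrier comes to 6.4 kcal/mol, the reaction energy to -37.6 kcal/mol. At the saddle point C9-N1 measures 1.81 Å (bond order 0.58) and N6-C5 measures 1.82 Å (bond order 0.58). 37%: so far, on the mean, the two breaking bonds have come at the saddle point; over 376 steps of the class, computed alike, the median is 39%, and the middle eight tenths run from 36% to 42%: this step lies at the lower edge of that span, within a point of its end. Halved at the median of their reaction energies, -35.3 kcal/mol, these steps show a median of 38% at the saddle points of the more downhill half and of 39% in the other half: within a point of each other: in this class the two halves do not part; this step is of the more downhill half. From class to class: of the 167 classes computed alike, the third whose median reaction energies are the most downhill (-107.9 kcal/mol to -35.0 kcal/mol) has its classes' saddle points at a median of 26%, the middle third 39%, the third at the uphill end (-7.8 kcal/mol to +38.4 kcal/mol) 51%; this step's class, at -35.3 kcal/mol, is of the first third; for related steps textbooks know this direction, the more downhill the earlier the saddle point, as the Hammond postulate. On a next step of this step's class allow for 3 points to either side of the class's median: eight of ten or more of its steps lie within that.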